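Which bonds change in the step `O=[S@@:5]1[CH2:8][CH:9]=[CH:1][C@H:7](C2CCC2)[O:4]1>>O=[S:5]=[O:4].C1CC(/[CH:7]=[CH:1]/[CH:9]=[CH2:8])C1`, and what stands at its reacting atoms? As drawn, from left to right, this step is a retro-hetero-Diels-Alder loss of sulfur dioxide from a sultine to a diene. C8-S5 and C7-O4 are the two bonds that break, and no bond forms between atoms that were apart. The sultine is a six-membered ring of S5, C8, C9, C1, C7 and O4, and S5 also carries an unlabelled oxygen through a double bond. C8 is a methylene group between S5 and C9. C9 and C1 carry one hydrogen each and share the carbon-carbon double bond of the ring. C7 carries one hydrogen and a cyclobutyl group, and it is bonded to C1 and O4. S5 and C7 are both drawn as stereocentres. The product side has two separate molecules. One is sulfur dioxide, with S5 between O4 and the unlabelled oxygen, and O4-S5 rises to a double bond. The other is an open chain of four carbons, C8, C9, C1 and C7, with the cyclobutyl group on C7 and C8 as a methylene end. In this diene, C8-C9 rises to a double bond, C1-C7 rises to a double bond, and C9-C1 drops to a single bond. The C1-C7 double bond is drawn trans, with C9 and the cyclobutyl group on opposite sides. The geometries come from B3LYP-D3(BJ)/def2-SVP and stay the same at both levels; a reaction energy is the difference between the separate, relaxed molecules of the two sides; the comparison is of electronic energies in the gas phase. This step's reaction energy reads 14.5 kcal/mol at B3LYP-D3(BJ)/def2-SVP and 3.3 kcal/mol at B3LYP-D3(BJ)/def2-TZVP; that is a shift of -11.2 kcal/mol. For this class (326 counted steps), the shift has its median at -10.8 kcal/mol; -11.6 kcal/mol to -10.1 kcal/mol holds eight of ten; this step is among those counted and lies inside that span. For a further step in this class, the reaction energy at B3LYP-D3(BJ)/def2-TZVP is estimated as the one at B3LYP-D3(BJ)/def2-SVP less 10.8 kcal/mol; 0.8 kcal/mol is the margin (how far that span reaches from its median); such a margin covers the move from one level to the other and says nothing of the error left at the second. This step by the rule: 14.5 kcal/mol less 10.8 kcal/mol comes to 3.7 kcal/mol, against 3.3 kcal/mol at B3LYP-D3(BJ)/def2-TZVP, 0.4 kcal/mol away, inside the margin.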